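The forecaster had the drawn structures, the list of bonds that change, and the name of the method. It had no geometry, no energy and no orbital from the calculation. The whole reaction as drawn is `CC(C)(C)[C:2]([CH:7]=[CH2:1])=[CH2:3].N#C[C:6]#[C:4]C#N>>CC(C)(C)[C:2]1=[CH:7][CH2:1][C:6](C#N)=[C:4](C#N)[CH2:3]1`.

What do the structures alone say? Partner A is `[CH2:1]=[CH:7][C:2](=[CH2:3])C(C)(C)C`, which bears C1, C2, C3 and C7, and partner B is `N#C[C:6]#[C:4]C#N`, which bears C4 and C6. C1-C6 forms and C3-C4 forms, so a ring closes. In the product this ring has six atoms, and both cyano groups sit on neighbouring ring carbons. The tert-butyl group stands on C2, and C2 is joined to C3 and to C7. C1 is a methylene end that is joined only to C7.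

How high did the forecaster put the barrier? The forecaster reasoned that the two cyano groups would pull down the empty orbital of the alkyne. It thought that the filled orbital of the diene would then interact strongly with it. The forecaster argued that an alkyne should be stiffer to bend than an alkene, but it judged that the cyano groups would make up for that. It also expected the tert-butyl group to help the diene into its reactive shape. Against all this the forecaster assumed an entropy cost for bringing two molecules into one, and it expected that cost to set much of the free energy of activation.

What of the two new bonds? The forecaster reasoned that the alkyne is symmetric, so that any difference between the two lengths should come from the diene. It pictured C3 as the end next to the tert-butyl group and C1 as the open end. The bond at C1 was therefore expected to be the shorter of the two at the saddle point, and the bond at C3 was expected to be the longer one.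

And the place of the saddle point on the path? The forecaster thought that both new bonds would still be long there and that the alkyne would be only partly bent. From this it concluded that the transition state should be called early.

Now the calculation, geometry to begin with. The reacting atoms form a ring of six atoms at the saddle point, which has a single imaginary frequency of 376i cm-1. The optimised structure has a C1-C6 distance of 2.37 Å at the transition state. On this length, the forecast of 2.22 Å for C1-C6 is 0.15 Å shorter than the calculated value and counts as a hit. At the other end of the diene the calculation finds a C3-C4 distance of 2.25 Å. The forecast of 2.35 Å for C3-C4 is 0.10 Å longer than the calculated value and counts as a hit. Set side by side, C1-C6 at the transition state, 2.37 Å, is longer than C3-C4, 2.25 Å. The forecast that the bond at C1 would be the shorter of the two therefore does not hold.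

How far have the bonds come at that point? A convention is needed here: the bond orders are of Wiberg's kind, in the IAO basis and the charges are IAO charges, at B3LYP-D3(BJ)/def2-SVP. By that measure C1-C6 has covered 24% of the way to its product bond order at the transition state, and C3-C4 has covered 29% of the way to its product bond order. In the calculation the two forming bonds have made 26% of their change in bond order on average. As for where the saddle point lies, the blind forecast that the transition state would be early holds: the transition state is early.

Which way does charge move between the two molecules? At the saddle point partner A has given up 0.25 e of charge at the transition state. For the frontier orbitals, the gap from the HOMO of partner A to the LUMO of partner B at B3LYP-D3(BJ)/def2-SVP, 3.1 eV, is smaller than the gap from the HOMO of partner B to the LUMO of partner A at B3LYP-D3(BJ)/def2-SVP, 8.5 eV.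

What does it cost to bring the two molecules into shape? For the energies, the level is ωB97M-V/def2-TZVP//B3LYP-D3(BJ)/def2-SVP in the gas phase and the energies are given in free energy (low modes after Grimme, 1 atm), unless something else is named; a barrier is counted from the separated molecules. On the cost of bending, the electronic distortion energy of partner B at B3LYP-D3(BJ)/def2-SVP in the gas phase, 14.5 kcal/mol, is larger than that of partner A, 11.3 kcal/mol. Against these two costs stands an electronic interaction energy of -19.6 kcal/mol between the two distorted partners at the transition state at B3LYP-D3(BJ)/def2-SVP in the gas phase.

Where does the path end? The product is `CC(C)(C)C1=CCC(C#N)=C(C#N)C1`, and its formation comes with a reaction energy of -57.7 kcal/mol in free energy (low modes after Grimme, 1 atm) between the separate, relaxed molecules of the two sides at ωB97M-V/def2-TZVP//B3LYP-D3(BJ)/def2-SVP in the gas phase.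

How high is the climb, then? The computed answer is a 24.7 kcal/mol barrier in free energy (low modes after Grimme, 1 atm) above the separated molecules at ωB97M-V/def2-TZVP//B3LYP-D3(BJ)/def2-SVP in the gas phase. Held against that number, the blind forecast of 22.0 kcal/mol for the barrier in free energy (low modes after Grimme, 1 atm) above the separated molecules at ωB97M-V/def2-TZVP//B3LYP-D3(BJ)/def2-SVP in the gas phase lies 2.7 kcal/mol under the calculated value.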